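Start with what you can read off the two partners as drawn. In `c1ccc([N-:3][N+:2]#[CH:6])cc1` a phenyl ring sits on N3, the nitrogen with the formal negative charge. Its neighbour N2 has the formal positive charge and a triple bond to C6, and C6 carries one hydrogen. In `CC(=O)[N:1]=[C:4]=[S:8]` an acetyl group sits on N1, and C4 stands between N1 and S8, with a double bond to each.

Now put the two sides next to each other: `c1ccc([N-:3][N+:2]#[CH:6])cc1.CC(=O)[N:1]=[C:4]=[S:8]>>CC(=O)[n:1]1[cH:6][n:2][n:3](-c2ccccc2)[c:4]1=[S:8]`. What has to happen? Two bonds form: C6-N1 and N3-C4. N1-C4 drops to a single bond, and N2-C6 drops from a triple to a double bond. Follow the atoms N1, C6, N2, N3 and C4 round the product and you have a five-membered ring, with the phenyl ring on N3, the acetyl group on N1 and S8 on C4.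

The step drawn here, read from left to right, is a 1,3-dipolar cycloaddition of a nitrile imine to an isothiocyanate. This way round at the carbon-nitrogen double bond is one of several ways in which these two partners could add: at either double bond of the isothiocyanate group, and either way round at each; calculation alone does not settle which way such partners take in an experiment.

For this one way of adding, what is still open? How high is the saddle point, what is the energy of the whole step, and how far do those numbers differ from level to level? You need to know where the structures come from. The saddle point and the minima on both sides were optimised at B3LYP-D3(BJ)/def2-SVP in the gas phase, and every other level you meet here is a single point on those geometries.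

Unless something else is named, an energy here is an electronic energy at B3LYP-D3(BJ)/def2-SVP in the gas phase and a barrier is counted from the separated molecules. On that footing, the saddle point stands at a 5.7 kcal/mol barrier at B3LYP-D3(BJ)/def2-SVP in the gas phase, in electronic energy, above the separated molecules. For the whole step you get a reaction energy of -74.1 kcal/mol at B3LYP-D3(BJ)/def2-SVP in the gas phase, in electronic energy, between the separate, relaxed molecules of the two sides.

Now take the other levels one by one. Begin with the level that keeps the basis set and the functional's name and drops the dispersion term. What does it give? On the same geometries you get a 14.4 kcal/mol barrier at B3LYP/def2-SVP//B3LYP-D3(BJ)/def2-SVP in the gas phase, in electronic energy, above the separated molecules. With B3LYP-D3(BJ)/def2-SVP as the reference, B3LYP/def2-SVP//B3LYP-D3(BJ)/def2-SVP gives a barrier, counted from the separated molecules, that is 8.7 kcal/mol higher, in electronic energy in the gas phase. The whole step there comes to a reaction energy of -64.6 kcal/mol at B3LYP/def2-SVP//B3LYP-D3(BJ)/def2-SVP in the gas phase, in electronic energy, between the separate, relaxed molecules of the two sides.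

Next, bring the dispersion term back, keep the basis set and change the functional. What now? On those geometries you get a 5.5 kcal/mol barrier at PBE0-D3(BJ)/def2-SVP//B3LYP-D3(BJ)/def2-SVP in the gas phase, in electronic energy, above the separated molecules. With B3LYP-D3(BJ)/def2-SVP as the reference, PBE0-D3(BJ)/def2-SVP//B3LYP-D3(BJ)/def2-SVP moves the barrier, counted from the separated molecules, by no more than 0.2 kcal/mol, in electronic energy in the gas phase: the two values count as about the same. For the whole step you read a reaction energy of -84.4 kcal/mol at PBE0-D3(BJ)/def2-SVP//B3LYP-D3(BJ)/def2-SVP in the gas phase, in electronic energy, between the separate, relaxed molecules of the two sides.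

Keep that functional and change the basis set alone. You now have an 8.4 kcal/mol barrier at PBE0-D3(BJ)/def2-TZVP//B3LYP-D3(BJ)/def2-SVP in the gas phase, in electronic energy, above the separated molecules. With B3LYP-D3(BJ)/def2-SVP as the reference, PBE0-D3(BJ)/def2-TZVP//B3LYP-D3(BJ)/def2-SVP gives a barrier, counted from the separated molecules, that is 2.7 kcal/mol higher, in electronic energy in the gas phase. The whole step comes to a reaction energy of -77.4 kcal/mol at PBE0-D3(BJ)/def2-TZVP//B3LYP-D3(BJ)/def2-SVP in the gas phase, in electronic energy, between the separate, relaxed molecules of the two sides.

One level remains, and it differs from the geometry's own in both functional and basis set. What does it give? Here you find a 7.5 kcal/mol barrier at M06-2X/6-31G(d)//B3LYP-D3(BJ)/def2-SVP in the gas phase, in electronic energy, above the separated molecules. For the whole step it yields a reaction energy of -83.6 kcal/mol at M06-2X/6-31G(d)//B3LYP-D3(BJ)/def2-SVP in the gas phase, in electronic energy, between the separate, relaxed molecules of the two sides. With B3LYP-D3(BJ)/def2-SVP as the reference, M06-2X/6-31G(d)//B3LYP-D3(BJ)/def2-SVP gives a barrier, counted from the separated molecules, that is 1.8 kcal/mol higher, in electronic energy in the gas phase.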